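`c1cc([C:10]([CH:9]=[C:6]=[O:8])=[O:2])ccn1.FC(F)(F)[CH:5]=[O:4]`

What do these two molecules become, and how do I read the step from their structures?

Start with the groups at the atoms that react. In the first molecule, a pyridine ring, joined through the carbon opposite its nitrogen, sits on C10, and C10 also carries the carbonyl oxygen O2. Next to C10 stands C9, which bears one hydrogen and is double-bonded to C6, the central carbon of the ketene, whose other double bond goes to O8. In the second molecule, trifluoroacetaldehyde, the aldehyde carbon C5 bears a hydrogen, the trifluoromethyl group and the doubly bonded oxygen O4. With those groups in view, here is the step as drawn: `c1cc([C:10]([CH:9]=[C:6]=[O:8])=[O:2])ccn1.FC(F)(F)[CH:5]=[O:4]>>FC(F)(F)[C@H:5]1[O:2][C:10](c2ccncc2)=[CH:9][C:6](=[O:8])[O:4]1`. The step drawn here, read from left to right, is a [4+2] cycloaddition of an alpha-oxoketene with a carbonyl compound to a 1,3-dioxin-4-one.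

The two molecules join into one product, and every atom of both appears in it. That product holds a new ring of six atoms, with the pyridine ring attached as a substituent. Two new bonds close the new ring: O2-C5 joins the ketone oxygen to the aldehyde carbon, and C6-O4 joins the ketene carbon to the aldehyde oxygen. No pair of bonded atoms comes apart, but three double bonds are gone: C5-O4 drops to a single bond, O2-C10 drops to a single bond, and C9-C6 drops to a single bond. C10-C9 rises to a double bond. In the product, C5 is bonded to both ring oxygens and is drawn as a stereocentre with one defined configuration. C6, bonded to O4, O8 and C9, is the carbonyl carbon of a cyclic ester.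

By reaction energy is meant the difference between the separate, relaxed molecules of the two sides; the energies are electronic, in the gas phase; the two levels differ in how the energy is computed, not in the structures: the geometries are those of B3LYP-D3(BJ)/def2-SVP. The reaction energy of this step is -30.0 kcal/mol at B3LYP/def2-SVP, -36.0 kcal/mol at B3LYP-D3(BJ)/def2-SVP; that is a shift of -6.0 kcal/mol. Within the class, over 473 counted steps, the median shift is -6.1 kcal/mol, with eight of ten between -7.6 kcal/mol and -4.3 kcal/mol; this step, one of those counted, lies inside that span. For a further step of this class, the class's rule gives that step's reaction energy at B3LYP-D3(BJ)/def2-SVP as the one at B3LYP/def2-SVP less 6.1 kcal/mol, usually to within 1.8 kcal/mol, as far as that span reaches from the median; it is the shift's spread that the margin measures: how near either level comes to the true value is another matter. This step by the rule: -30.0 kcal/mol less 6.1 kcal/mol comes to -36.1 kcal/mol, where B3LYP-D3(BJ)/def2-SVP gives -36.0 kcal/mol, a gap of 0.1 kcal/mol, inside the margin.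

How often such an estimate holds was counted on some computed cases of the class; for further cases it may hold less often.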